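Bonds to make and break, read straight off the drawing: `CC[C:1]1=[CH:11][C@H:4]2[CH2:9][CH2:2][C@@H:10]1[C:7](C#N)=[C:3]2C#N>>CC[c:1]1[cH:11][cH:4][c:3](C#N)[c:7](C#N)[cH:10]1.[CH2:9]=[CH2:2]`.

As drawn, from left to right, this step is a retro-Diels-Alder loss of an alkene from a bicyclooctadiene to an arene.

C4-C9 and C10-C2 are the two bonds that break, and no bond forms between atoms that were apart. C4 and C10 are the bridgehead carbons, each with one hydrogen, joined by three two-carbon bridges: C11-C1, C7-C3 and C2-C9. C1 carries the ethyl group, C11 a hydrogen, and C3 and C7 a cyano group each. The methylene carbons C9 and C2 leave as ethene, and C2-C9 rises to a double bond. The six-membered ring C4, C11, C1, C10, C7, C3 becomes the arene `CC[c:1]1[cH:11][cH:4][c:3](C#N)[c:7](C#N)[cH:10]1`. C4-C11, C4-C3, C1-C10 and C10-C7, drawn single in the reactant, gain double-bond character. C11-C1 and C7-C3 are drawn double in the reactant and as arene ring bonds in the product.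

The geometries are those optimised in the gas phase, and a solvent model enters by single-point energies on them; every barrier here is an electronic energy at B3LYP-D3(BJ)/def2-SVP; every barrier is taken from the reactant at its lowest located minimum. This step's barrier stands at 31.3 kcal/mol in the gas phase and at 30.1 kcal/mol in a conductor-like polarizable continuum model of acetonitrile; the shift with the change of medium is -1.2 kcal/mol. In the class as counted, 158 steps, the shifts centre on a median of -0.7 kcal/mol, with eight of ten inside -1.2 kcal/mol to -0.1 kcal/mol; this step belongs to those counted and lies at the lower edge of that span. As for a further step of this class, take 0.7 kcal/mol off the value in the gas phase, and the result estimates that step's barrier in the conductor-like model of acetonitrile; the margin that goes with the estimate is 0.6 kcal/mol, the farthest that the span runs from its median; the margin is on the shift alone, not on how true the continuum model is; the margin of this class is larger than half of its median shift (0.6 kcal/mol against 0.7 kcal/mol): in eight of ten counted steps the barrier shifts the same way, by -1.2 kcal/mol at one end and -0.1 kcal/mol at the other. Taking this step as the case, 31.3 kcal/mol less 0.7 kcal/mol is 30.6 kcal/mol, while the conductor-like model of acetonitrile gives 30.1 kcal/mol; the two lie 0.5 kcal/mol apart, inside the margin; had nothing been taken off, 1.2 kcal/mol would lie between the two.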